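The bonds to make and break in `N#C[C:5]#[N+:10][N-:9][C:8]1=[C:1]([CH3:2])CCC1>>N#C/[CH:5]=[N:10]/[N:9]=[C:8]1/CCC[C:1]1=[CH2:2]` are H2-C5, new on the product side, and H2-C2, gone from it. The step drawn here, read from left to right, is a [1,6] shift of hydrogen from a methyl group, cis to the dipole on the far carbon of the vinyl group, to the nitrile carbon of an N-vinyl nitrile imine, giving an azine. This shift is one of two rival steps of this nitrile imine, and this calculation does not show it to beat the other, ring closure to a 4H-pyrazole.

Left side first. The reactant is a neutral molecule with two formal charges, built on a five-membered ring of carbon atoms. Ring atoms C8 and C1 share the ring's one double bond. C1 carries the methyl group, C2, which holds H2 and two other hydrogens. C8 carries N9, the atom with the formal minus charge. N9 is bonded to N10, the atom with the formal plus charge, and N10 is triple-bonded to C5. Beyond N10, C5 has one partner, the cyano group, and no hydrogen.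

Right side. The product is the azine, with no formal charges. H2 passes from C2 to C5, and C5 now has the former H2, the cyano group and N10 around it. N10-C5 is a double bond in the product. C2 is a methylene end: C2-C1 rises to a double bond. C1-C8 drops to a single bond. C8-N9 rises to a double bond. C1 and C8 each have a double bond to an atom outside the ring.

By reaction energy is meant the difference between the reactant and the product, each at its lowest located minimum; electronic energies in the gas phase are used throughout; the two levels differ in how the energy is computed, not in the structures: the geometries are those of B3LYP-D3(BJ)/def2-SVP. This step's reaction energy reads -18.4 kcal/mol at B3LYP-D3(BJ)/def2-SVP and -29.6 kcal/mol at ωB97M-V/def2-TZVP; that is a shift of -11.2 kcal/mol. Over 99 counted steps of this class, shifts run from -8.6 kcal/mol to -5.9 kcal/mol in eight cases of ten, with a median of -7.2 kcal/mol; among those counted, this step lies under that span. For a further step in this class, take 7.2 kcal/mol off the value at B3LYP-D3(BJ)/def2-SVP, and the result estimates that step's reaction energy at ωB97M-V/def2-TZVP, allowing 1.4 kcal/mol, as far as that span reaches from the median; what the margin covers is the shift's spread among the counted steps, not the error of either level. On this step: -18.4 kcal/mol less 7.2 kcal/mol gives -25.6 kcal/mol; the calculation at ωB97M-V/def2-TZVP has -29.6 kcal/mol, a gap of 4.0 kcal/mol, outside the margin; without the median shift the two values lie 11.2 kcal/mol apart.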